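Take the vinyl member as drawn: `C=C/[CH:1]=[N+:8](\C)[CH2-:7].C/[CH:2]=[CH:9]/CC#N>>C=C[C@@H:1]1[N:8](C)[CH2:7][C@@H:2](C)[C@@H:9]1CC#N`. On the ylide, C1 carries a vinyl group, N8 carries a methyl group, and C7 is a methylene end. The alkene has a methyl group on C2 and a cyanomethyl group on C9. Two bonds form, C1-C9 and C7-C2. C9-C2 drops to a single bond, and C1-N8 drops to a single bond. The drawn product `C=C[C@H:1]1[C@@H:9](CC#N)[C@H:2](C)[CH2:7][N:8]1C` has a ring of five atoms, with N8 in it. The other member, `[CH2-:7]/[N+:8](C)=[CH:1]/CC`, has an ethyl group on C1 in place of the vinyl group, and the alkene is the same. The group that changes sits directly on an atom that gains a bond. The transition state of each member is exo.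

What should that swap do to the barrier? The forecaster reasoned that the vinyl group would be conjugated with the ylide and would lower the energy of the reactant. It reasoned that this conjugation would be partly broken as C1 starts to bond to C9. The reactant should then gain more than the transition state, and the barrier should go up. The ethyl group was thought to have no conjugation to give up when C1 turns tetrahedral. The forecaster judged that any orbital gain for the vinyl member would weigh less than this loss. The forecaster expected the ethyl member to have the lower barrier, and it guessed a gap between the two.

Unless something else is named, an energy here is an electronic energy at ωB97M-V/def2-TZVP on geometries from B3LYP-D3(BJ)/def2-SVP in the gas phase and a barrier is counted from the separated molecules. As for the two barriers, the blind forecast that the ethyl member would have the lower barrier holds: the barrier in electronic energy above the separated molecules at ωB97M-V/def2-TZVP//B3LYP-D3(BJ)/def2-SVP in the gas phase for the vinyl member, -1.1 kcal/mol, is higher than that for the ethyl member, -3.6 kcal/mol. On their spacing, the blind forecast of 1.5 kcal/mol for the gap by which the ethyl member would lie below the other, both barriers taken in electronic energy above the separated molecules at ωB97M-V/def2-TZVP//B3LYP-D3(BJ)/def2-SVP in the gas phase, came out 1.0 kcal/mol too small, which counts as a hit. In the calculation, the barrier in electronic energy above the separated molecules at ωB97M-V/def2-TZVP//B3LYP-D3(BJ)/def2-SVP in the gas phase of the ethyl member lies 2.5 kcal/mol below that of the vinyl member.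

What do the two transition states look like? The varied group stands on C1. The bond to ask about next is C1-C9, the one that forms at that atom. C1-C9 at the transition state of the vinyl member, 2.59 Å, and that bond at the transition state of the ethyl member, 2.59 Å, are about the same. That leaves the bond at the other end of the ylide, C7-C2. C7-C2 at the transition state of the ethyl member, 2.49 Å, is longer than that bond at the transition state of the vinyl member, 2.26 Å. Within each member the two distances can be set against each other as well. C7-C2 at the transition state of the vinyl member, 2.26 Å, is shorter than C1-C9, 2.59 Å, and C7-C2 at the transition state of the ethyl member, 2.49 Å, is shorter than C1-C9, 2.59 Å.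

How far have the forming bonds come in bond order? The bond orders are of Wiberg's kind, in the IAO basis, at B3LYP-D3(BJ)/def2-SVP. The transition state is early in both members, and the mean share of their change in bond order that the two forming bonds have made at the transition state of the vinyl member, 28%, is larger than that at the transition state of the ethyl member, 22%.

How evenly do they change? The synchronicity at the transition state of the vinyl member, 0.81, is smaller than that at the transition state of the ethyl member, 0.94. Taken bond by bond, C7-C2 and C1-C9 are about equally far along at the transition state of the ethyl member.

Where does each step end? The reaction energy in electronic energy between the separate, relaxed molecules of the two sides at ωB97M-V/def2-TZVP//B3LYP-D3(BJ)/def2-SVP in the gas phase for the vinyl member, -68.1 kcal/mol, is higher than that for the ethyl member, -78.6 kcal/mol.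

Now, in this pair, how does the barrier go with the C7-C2 distance at the transition state?

In this pair the lower barrier in electronic energy above the separated molecules at ωB97M-V/def2-TZVP//B3LYP-D3(BJ)/def2-SVP in the gas phase goes with the longer C7-C2 distance at the transition state.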